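Here is the step as drawn: `C[C:5]([C:9](=O)[CH3:1])=[C:8](C)C>>C[C:5](=[C:9]=O)[C:8](C)(C)[CH3:1]`. In this step, as in every member of its class, a carbon-carbon bond forms, a carbon-carbon bond breaks, a carbon-carbon single bond becomes a double bond and a carbon-carbon double bond becomes a single bond; the members are steps that start from one molecule, all from two public data sets and recomputed here. Membership goes by the changing bonds and by which of them share an atom, not by what else the molecule bears; the largest member has 10 non-hydrogen atoms.

Start at the carbonyl end of the reactant. The molecule is a ketone with a carbon-carbon double bond right next to its carbonyl group. C9 is the carbonyl carbon: it carries the oxygen and the methyl group C1, and its remaining bond runs to C5. C5 is one end of the double bond and bears a methyl group of its own. C8 is the other end of that double bond and bears two methyl groups. Neither C5 nor C8 carries a hydrogen.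

In this step the methyl group C1 changes its partner: the bond C1-C8 forms and the bond C1-C9 breaks. C9-C5 rises to a double bond, and C5-C8 drops to a single bond. At the saddle point C1, C9, C5 and C8 form a ring of four atoms. The product is a ketene: C9 now has double bonds to both the oxygen and C5, and C8 now bears three methyl groups, which makes it the centre of a tert-butyl group on C5.

Both barriers count from the minimum at the reactant end of the path, at B3LYP-D3(BJ)/def2-SVP in the gas phase, with geometries and harmonic frequencies of that level; in this class one molecule passes through the saddle point. To the electronic barrier is added the change in zero-point energy, the energy that a molecule's vibrations keep even at absolute zero. The electronic barrier of this step, 79.7 kcal/mol, becomes 76.7 kcal/mol with zero-point energy: the correction amounts to -3.0 kcal/mol. Among 812 steps of this class the correction runs from -3.5 kcal/mol to -1.4 kcal/mol in four cases of five, with -2.6 kcal/mol as its median; the step told here lies inside that range. With only the electronic barrier of a further step in hand: take off 2.6 kcal/mol, keep 1.2 kcal/mol as margin; at least four of five counted steps lay inside. Applied here the rule yields 77.1 kcal/mol, the calculation 76.7 kcal/mol; that leaves 0.4 kcal/mol, which is inside the margin.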